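`CC1(C)Cc2c(csc2-c2cc[nH]n2)[C:4](=[O:6])C1.[MnH:8]<-1<-2(<-[C-]#[O+])(<-[C-]#[O+])<-[NH:5](CC[P:3]2(C(C)C)C(C)C)CC[P:7]1(C(C)C)C(C)C`

Start with the bonds at H8: `CC1(C)Cc2c(csc2-c2cc[nH]n2)[C:4](=[O:6])C1.[MnH:8]<-1<-2(<-[C-]#[O+])(<-[C-]#[O+])<-[NH:5](CC[P:3]2(C(C)C)C(C)C)CC[P:7]1(C(C)C)C(C)C>>CC1(C)Cc2c(csc2-c2cc[nH]n2)[C@H:4]([O-:6])C1.[Mn+:8]<-1<-2(<-[C-]#[O+])(<-[C-]#[O+])<-[P:3](C(C)C)(C(C)C)CC[NH:5]1CC[P:7]2(C(C)C)C(C)C`. In the drawing C4-H8 forms, and Mn8-H8 breaks. The step is the shift of a hydride from a pincer complex of manganese to a carbonyl group, as far as the ion pair. In the drawing an arrow marks a bond for which the ligand gives both electrons. Both geometries and energies were obtained with the neural network potential OrbMol v2. At the start Mn8 carries two carbon monoxide ligands and an amine pincer with two diisopropylphosphino arms. Mn8 carries H8 directly, and H5 sits next door on N5, the amine nitrogen of the pincer. In the ketone partner, C4 bears O6 and belongs to a six-membered ring fused to a five-membered sulfur ring, and that sulfur ring carries a five-membered ring with two nitrogens. At the start the two molecules lie together as one complex.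

The forecaster had the drawing, the kind of step, the method and a note on the starting form, but no number. The forecaster reasoned that the two phosphino arms and the amine made the metal electron-rich, so H8 should be fairly hydridic. It expected H5 to hydrogen-bond to O6 and hold the ketone in an outer-sphere approach, with the ketone staying off the metal throughout. It judged that the electron-rich sulfur ring beside C4 would take some electrophilicity from the ketone and raise the barrier a little, while the pair of methyl groups and the nitrogen ring stayed too remote to matter. It reasoned that charge separation was costly in the gas phase, yet a tight ion pair, with O6 held by H5 and the cationic metal fragment alongside, would keep the step only moderately uphill. The forecaster expected the end to lie not far below the saddle point, so it called the transition state late, with C4-H8 already fairly short and Mn8-H8 somewhat stretched.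

OrbMol v2 imitates ωB97M-V/def2-TZVPD, and a small network taught at that level on like steps corrected the electronic energies. The complex was treated as a singlet throughout. Barriers count from the first minimum, in gas-phase electronic energy. This step has a 13.8 kcal/mol barrier. One conformer and arrangement of the partners was followed, and a lower one may exist. The second minimum sits 10.9 kcal/mol above the first. On the barrier the forecaster said 13.0 kcal/mol, which is 0.8 kcal/mol too low. The guess of 7.0 kcal/mol for end minus start lay 3.9 kcal/mol too low. In one direction, forward or back, the barrier lies near the method's error. Zero-point energy is not part of the electronic energies, while a hydrogen moves in this step.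

Turn to the moving hydrogen. C4-H8 reads 1.60 Å in the transition state, and at the saddle point Mn8-H8 reads 1.74 Å. The forecast of 1.55 Å for C4-H8 in the transition structure proved 0.05 Å too short. The guess of 1.74 Å for Mn8-H8 in the transition structure met the computed value. The proton on the amine comes next. O6···H5 stands at 1.81 Å in the transition state, and N5-H5 is 1.03 Å at the saddle. Then the carbonyl and the pincer. At the transition state O6-C4 stands at 1.26 Å. At the saddle point Mn8-N5 stands at 2.13 Å, and Mn8-P3 reads 2.28 Å at the saddle. At the transition state Mn8-P7 is 2.32 Å. Bond lengths at the start and the end are left out, as too few were checked. Last comes the finish of the step. The step ends at an ion pair, in which O6 is held by H5 on N5. At the end H8 still bridges to Mn8, though the drawing shows no bond.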